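Which bonds have to be made and broken in `C[C@H:4]1[CH:1]=[C:6](c2ccc(F)cc2)[CH2:5][C:7]1=[O:9]>>C/[CH:4]=[CH:1]\[C:6](c1ccc(F)cc1)=[CH2:5].[C-:7]#[O+:9]`? Start with the ones that break: C4-C7 and C5-C7, the two single bonds that tie the carbonyl carbon C7 into the ring. Does any bond form between atoms that were apart? None does. Everything else is a change of order between atoms that are already bonded.

Look at the reactant, `C[C@H:4]1[CH:1]=[C:6](c2ccc(F)cc2)[CH2:5][C:7]1=[O:9]`. It has a five-membered ring of C4, C1, C6, C5 and C7. C4 carries the methyl group and one hydrogen, C1 and C6 share the ring double bond, C6 carries the para-fluorophenyl group, C5 is a methylene, and C7 carries the oxygen O9 as a ketone.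

Now take C7 out with O9. What leaves? Carbon monoxide, `[C-:7]#[O+:9]`. C7-O9 rises to a triple bond. What remains is an open chain, and C4 and C5 each have a bond to replace. C4-C1 rises to a double bond, C6-C5 rises to a double bond, and C1-C6 drops to a single bond. The result is the diene `[CH2:5]=[C:6](/[CH:1]=[CH:4]\C)c1ccc(F)cc1`. As drawn, the methyl group on C4 and the carbon C6 stand cis across C4-C1. C4 is a stereocentre in the reactant and a doubly bonded carbon in the product. No bond of the aryl ring changes as drawn.

You can keep the books with three electron pairs. The pair of C4-C7 ends up between C4 and C1, the pair of the ring double bond ends up between C6 and C5, and the pair of C5-C7 stays on C7 as the lone pair of carbon monoxide.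

How high is the saddle point on the way from this ring to the two products?

Energies are electronic, at B3LYP-D3(BJ)/def2-SVP; the barrier is counted from the minimum at the reactant end of the path; each number in a solvent rests on single points at the gas-phase geometries and is set against the gas phase; 0.5 kcal/mol or less counts as about the same. The calculation finds a barrier of 58.1 kcal/mol in the gas phase. In the conductor-like model acetonitrile raises the barrier by 2.3 kcal/mol and toluene raises it by 1.2 kcal/mol. In SMD acetonitrile raises the barrier by 3.7 kcal/mol and toluene raises it by 2.7 kcal/mol. Between the conductor-like model and SMD the barrier differs most for toluene: by 1.5 kcal/mol, SMD's being the higher. Charges are IAO charges. The labelled atoms are C1, C4, C5, C6 and C7 of the ring as drawn and the oxygen O9 on C7: C4-C7 and C5-C7 break, C4-C1 and C6-C5 rise to double bonds, C7-O9 rises to a triple bond, and C1-C6 drops to a single bond. Signs aside, the labelled atoms bear 0.42 e less charge at the transition state than at the reactant end of the path. Of every 100 steps computed alike whose labelled atoms bear over 0.10 e less charge, signs aside, at the transition state, acetonitrile in the conductor-like model lowers the barrier in 31, leaves it about the same in 36 and raises it in 33: this step is one of the 33 with the higher barrier; in SMD acetonitrile raises this step's barrier.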